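On seeing `C[O:9][C:4](=O)[NH:7][N:1]=O` set beside `C[O:9][N:1]=O` and `O=[C:4]=[NH:7]`, the forecaster pictured the methoxy oxygen swinging from the carbonyl carbon onto the nitroso nitrogen in a single cyclic motion. As drawn, O9-N1 forms, while N7-N1 breaks and C4-O9 breaks. The four reacting atoms, N1, N7, C4 and O9, close a ring of four atoms at the transition state.

The forecaster reasoned that so small a ring would be costly to reach. It reasoned that two sigma bonds would have to be given up at once while the lone pairs on O9 and N1 would need to line up for the new bond. Against this, the forecaster argued that both fragments should be stable small molecules. It thought that the carbonyl oxygen could take up electron density as the alkoxy group departs, and that the nitroso nitrogen would welcome the incoming oxygen. The forecaster concluded that these opposing influences should leave a barrier of intermediate height. For the geometry, the forecaster expected both breaking bonds to be stretched at the saddle point, the carbon-oxygen bond somewhat further than the nitrogen-nitrogen bond. The forecaster judged that bond breaking and bond making would be about equally advanced, so that the transition state should be central.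

The geometry comes first. In the optimised reactant the calculation has C4-O9 measuring 1.33 Å at the reactant end of the path, and the same bond appears at the saddle point as C4-O9 measuring 1.84 Å at the transition state. For this distance, the forecast of 1.85 Å for C4-O9 is 0.01 Å longer than the calculated value and counts as a hit. The nitrogen-nitrogen bond starts as N7-N1 measuring 1.38 Å at the reactant end of the path, and the saddle point shows N7-N1 measuring 2.26 Å at the transition state. The forecast of 1.75 Å for N7-N1 is 0.51 Å shorter than the calculated value. The new contact is found as O9-N1 measuring 1.78 Å, to be set beside O9-N1 measuring 1.39 Å at the product end of the path. The saddle point carries a single imaginary frequency of 384i cm-1, and of the stretching of the three forming and breaking bonds in the imaginary mode, C4-O9 makes up 73%.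

How far has each bond come at that point? Throughout this discussion, charges are IAO charges and bond orders are Wiberg bond orders in the IAO basis, at B3LYP-D3(BJ)/def2-SVP. By this measure N7-N1 has made 84% of its change in bond order at the transition state, and C4-O9 has made 67% of its change in bond order. For the forming bond, O9-N1 has made 50% of its change in bond order. Bond breaking thus runs ahead of bond making, whereas the forecaster had expected them to be about equally advanced. The calculation also finds that on average the three forming and breaking bonds stand at 67% of their change in bond order. On the question of where the saddle point lies along the path, the blind forecast that the transition state would be central does not hold: this is a late transition state. As to the course of the path itself, the path runs in two stages through a single transition state, with no minimum between them, and along the path N7-N1 changes before O9-N1.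

The charges can be followed atom by atom. The computed structures have N7 with a charge of -0.24 e at the reactant end of the path and N7 with a charge of -0.54 e at the transition state. The nitroso nitrogen appears as N1 with a charge of 0.15 e at the reactant end of the path and as N1 with a charge of 0.31 e at the transition state.

The energies remain, and a convention is needed for them: what follows is electronic energy at M06-2X/def2-TZVP on geometries from B3LYP-D3(BJ)/def2-SVP in the gas phase wherever nothing else is named, with each barrier counted from the minimum at the reactant end of the path. The two ends of the path are separated by a reaction energy in electronic energy between the minima at the two ends of the path at M06-2X/def2-TZVP//B3LYP-D3(BJ)/def2-SVP in the gas phase that comes to 17.1 kcal/mol. Across the three functionals applied to the same geometries, the barrier in electronic energy above the minimum at the reactant end of the path in the gas phase, always with the saddle point and the minima on both sides as optimised at B3LYP-D3(BJ)/def2-SVP, comes to 45.9 kcal/mol at B3LYP-D3(BJ)/def2-SVP, 47.6 kcal/mol at ωB97M-V/def2-TZVP and 51.0 kcal/mol at M06-2X/def2-TZVP. Regarding the height of the climb, the blind forecast of 35.0 kcal/mol for the barrier in electronic energy above the minimum at the reactant end of the path at M06-2X/def2-TZVP//B3LYP-D3(BJ)/def2-SVP in the gas phase lies 16.0 kcal/mol under the calculated value.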